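`FC(F)(F)[C:3]#[N+:5][S-:4].COC[C:7]#[N:2]`

As drawn, C3 carries a trifluoromethyl group and C7 a methoxymethyl group in `FC(F)(F)[C:3]#[N+:5][S-:4].COC[C:7]#[N:2]>>COC[c:7]1[s:4][n:5][c:3](C(F)(F)F)[n:2]1`. As drawn, from left to right, this step is a 1,3-dipolar cycloaddition of a nitrile sulfide to a nitrile. In the nitrile sulfide `FC(F)(F)[C:3]#[N+:5][S-:4]`, C3 is triple-bonded to N5, and N5 is joined to S4, a terminal atom with no further substituent; N5 bears the positive formal charge and S4 the negative one. The nitrile `COC[C:7]#[N:2]` has its triple bond between C7 and N2, with N2 as the terminal atom. The methylene carbon of the methoxymethyl group is attached to C7 and bears the ether oxygen, which in turn bears the methyl group. The product `COC[c:7]1[n:2][c:3](C(F)(F)F)[n:5][s:4]1` is a ring of five atoms, S4, N5, C3, N2 and C7, and carries no formal charge. Two bonds are new on the product side: C3-N2 joins the carbon of the nitrile sulfide to the nitrogen of the nitrile, and S4-C7 joins the sulfur to the nitrile carbon. No pair of atoms bonded on the reactant side comes apart. C3-N5 and N2-C7 are triple bonds on the reactant side and ring bonds on the product side. The comparison is of electronic energies in the gas phase; the geometries come from B3LYP-D3(BJ)/def2-SVP and stay the same at both levels; by reaction energy is meant the difference between the separate, relaxed molecules of the two sides. At B3LYP-D3(BJ)/def2-SVP this step's reaction energy is -61.5 kcal/mol; at B3LYP-D3(BJ)/def2-TZVP it is -58.9 kcal/mol; the shift is +2.6 kcal/mol. Over 61 counted steps of this class, the shift has its median at +3.3 kcal/mol; +2.6 kcal/mol to +4.0 kcal/mol holds eight of ten; this step is among those counted and lies at the lower end of that span. With a further step of this class in hand, add 3.3 kcal/mol to its reaction energy at B3LYP-D3(BJ)/def2-SVP to estimate the one at B3LYP-D3(BJ)/def2-TZVP; the margin is 0.7 kcal/mol, as far as that span reaches from the median; such a margin covers the move from one level to the other and says nothing of the error left at the second. This step by the rule: -61.5 kcal/mol plus 3.3 kcal/mol comes to -58.2 kcal/mol, against -58.9 kcal/mol at B3LYP-D3(BJ)/def2-TZVP; the difference, 0.7 kcal/mol, is inside the margin. This step's reaction energy is better taken from ωB97M-V/def2-TZVP, which on the same geometries gives -68.7 kcal/mol.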